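The bonds we have to make can be read off this reaction, `[cH:11]1[cH:3][n:9][n:2][cH:7][n:8]1.C[C:5](C1CC1)=[CH2:10]>>C[C@:5]1(C2CC2)[C@H:3]2[CH:11]=[N:8][C@H:7]([N:2]=[N:9]2)[CH2:10]1`: C3-C5 forms and C7-C10 forms. Nothing is drawn as breaking outright, but the rest of the drawing rearranges around them: C5-C10 drops to a single bond, N9-N2 rises to a double bond, and C11-N8 rises to a double bond.

Let us write the two partners on the board. The six-membered ring `[cH:11]1[cH:3][n:9][n:2][cH:7][n:8]1` is common to both reactions. The alkene is `[CH2:10]=[C:5](C)C1CC1` in the cyclopropyl member and `[CH2:10]=[C:5](C)C` in the methyl member. One group separates them: on C5, a cyclopropyl group stands in the place of a methyl group. The change sits directly on an atom that gains a bond, C5 being one end of C3-C5. The other new bond, C7-C10, ends on C10, the neighbour of C5.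

We have three questions on the board. What does this swap do to the barrier? Does the group on C5 touch C3-C5 alone, or C7-C10 as well? Where does each reaction end?

For the energies, the level is ωB97M-V/def2-TZVP//B3LYP-D3(BJ)/def2-SVP in the gas phase and the energies are given in electronic energy, unless something else is named; a barrier is counted from the separated molecules. Taking the two members in turn, from the methyl member to the cyclopropyl member the barrier in electronic energy above the separated molecules at ωB97M-V/def2-TZVP//B3LYP-D3(BJ)/def2-SVP in the gas phase goes down by 1.3 kcal/mol, from 20.5 kcal/mol to 19.2 kcal/mol.

Now the saddle points. We take up C3-C5 at the carbon that carries the group, and beside it C7-C10. C7-C10 at the transition state of the cyclopropyl member, 2.03 Å, is shorter than C3-C5, 2.28 Å. In the other reaction, C7-C10 at the transition state of the methyl member, 2.05 Å, is shorter than C3-C5, 2.25 Å.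

Beyond the two distances we want the bond orders too, and here the bond orders are of Wiberg's kind, in the IAO basis, at B3LYP-D3(BJ)/def2-SVP. Setting the members side by side, the two members are about the same in the C3-C5 distance, the C7-C10 distance, the mean share of their change in bond order that the two forming bonds have made and the synchronicity, all at the transition state. Where on the path does the saddle point sit? The transition state is central in both members.

The cyclopropyl member ends at `C[C@@]1(C2CC2)C[C@@H]2N=C[C@H]1N=N2` and the methyl member at `CC1(C)C[C@@H]2N=C[C@H]1N=N2`. Comparing the two ends, the reaction energy in electronic energy between the separate, relaxed molecules of the two sides at ωB97M-V/def2-TZVP//B3LYP-D3(BJ)/def2-SVP in the gas phase for the methyl member, -17.8 kcal/mol, and that for the cyclopropyl member, -18.1 kcal/mol, are about the same.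

We return to the barrier once more: the barrier in electronic energy above the separated molecules at B3LYP-D3(BJ)/def2-SVP in the gas phase for the cyclopropyl member, 15.3 kcal/mol, is lower than that for the methyl member, 16.8 kcal/mol.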